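Three rings here. A benzene ring is fused to an oxygen-containing ring that carries a ketone, which together make a chromone core, and a sugar ring hangs off the benzene ring through an ether oxygen. The sugar ring holds a methoxy group, two hydroxy groups and, beside its ring oxygen, a carbon with two methyl groups. The benzene ring holds one hydroxy group of its own.

`[C@@H]1([C@@H](OC([C@@H]([C@H]1O)OC)(C)C)Oc1cc2oc[c:3]([NH:6][C:4](=[O:1])C)[c:2](c2c(O)c1)=[O:5])O`

The action sits on the ketone-bearing ring, far from the sugar. C3 of that ring carries N6, and N6 carries H6 and an acetyl group, with C4 as the carbonyl carbon and O1 as its oxygen. No bond forms or breaks: this is a rotation around the bond from carbon to nitrogen in an N-aryl amide. On one flank of C3 lies C2, the ketone carbon, with its oxygen O5. On the other flank lies a ring carbon bearing one hydrogen, and that carbon leads on to the ring oxygen. OrbMol v2 (a neural network potential) gave the energies and geometries.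

The drawing leaves several things open. How far does C4-N6 stretch on the way over? Does N6 keep its three neighbours in one plane at the top? Does H6 stay near O5? Does the bond C3-N6 stay still while the acetyl group turns? And how tall is the climb?

Start with the sides and the torsions. C3 and H6 trade places: C3 is on the side of O1 in the form it leaves, H6 in the form it reaches. In the form it leaves the torsion angle O1-C4-N6-H6 is about 180°, at the saddle point 46°, in the form it reaches about -10°. At the saddle point the dihedral angle O1-C4-N6-C3 comes to -77°; it is about 0° in the form it leaves and about -170° in the form it reaches. At the transition state C3 and H6 straddle the carbonyl plane and lean toward O1.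

Now the bonds. C4-N6 is 1.37 Å in the form it leaves, 1.47 Å in the transition state and 1.38 Å in the form it reaches. At the saddle point C4-O1 is 1.20 Å; it is 1.22 Å in the form it leaves and 1.21 Å in the form it reaches.

Then nitrogen and its neighbours. The sum of the three bond angles at N6 is 360° in the form it leaves, about 335° at the saddle and 357° in the form it reaches. The distance H6···O5 runs from 2.2 Å through 3.7 Å at the saddle point to 3.3 Å. The group joined through C3-N6 turns as well: the tilt about C3-N6, counted from flat, is about 0° in the form it leaves, about 40° at the saddle point and about 65° in the form it reaches. The potential approximates ωB97M-V/def2-TZVPD.

The energies come last. Gas-phase electronic energy is meant, counted from the starting minimum. The path climbs over a barrier of 20.5 kcal/mol. A single initial conformer underlies the barrier. Counted from the start, the final form is 7.0 kcal/mol higher, leaving a barrier of 13.5 kcal/mol for the way back. Just one of the two paths over the top was calculated.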